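`C[B:4](C)[C@H:5]1[CH:8]=[CH:9][C:7](c2ccccc2)=[CH:1]1`

Dimethylboryl group on C5, that's where I start: `C[B:4](C)[C@H:5]1[CH:8]=[CH:9][C:7](c2ccccc2)=[CH:1]1>>C[B:4](C)[C@@H:8]1[CH:5]=[CH:1][C:7](c2ccccc2)=[CH:9]1`. Boron B4 has three bonds as drawn, two to methyl carbons and one to C5, and it carries no formal charge. C5 is the one saturated carbon of the five-membered ring and bears a single hydrogen besides boron. Its ring neighbours are C8 and C1, each with one hydrogen: C8 is an end of the C8-C9 double bond, C1 an end of the C7-C1 double bond. The phenyl group stands on C7, which is bonded to C1 and C9, and C9 bears one hydrogen. As drawn, from left to right, this step is a [1,5]-sigmatropic shift of a boryl group around a cyclopentadiene ring. The two sides of this step are mirror images of one molecule, which a drawing without stereo marks does not show: the step is degenerate. Now the bonds, straight from the two drawings. B4-C5 breaks and B4-C8 forms. C8-C9 drops to a single bond and C9-C7 rises to a double bond. C7-C1 drops to a single bond and C5-C1 rises to a double bond. New in the product: C8 is the saturated ring carbon, bearing boron and one hydrogen, and C5 is a doubly bonded ring carbon with one hydrogen. Gas phase, electronic energies, barriers from the reactant at its lowest located minimum; the geometries come from B3LYP-D3(BJ)/def2-SVP. 4.6 kcal/mol at B3LYP-D3(BJ)/def2-SVP, 4.1 kcal/mol at ωB97M-V/def2-TZVP: this step's barrier moves by -0.5 kcal/mol between the two. In its class, 92 steps computed alike, the same change comes to -0.7 kcal/mol in the median and to between -2.2 kcal/mol and +0.2 kcal/mol in eight of ten: this step lies inside that span. The allowance is larger than the size of the class's median move, -0.7 kcal/mol, and carries more weight; the class's median added to the barrier at B3LYP-D3(BJ)/def2-SVP estimates the barrier at ωB97M-V/def2-TZVP for a next step computed alike, 1.5 kcal/mol being the allowance: eight of ten or more of the steps counted came within the allowance. With no median added, this step's two barriers, 4.6 kcal/mol and 4.1 kcal/mol, are 0.5 kcal/mol apart; the median puts the sum at 3.9 kcal/mol, a distance of 0.2 kcal/mol: within the allowance. The 92 steps counted do not include this step.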